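Groups at the reacting atoms, read off the drawing: `c1ccc([C:9]#[N+:7][CH2-:2])cc1.C[C:6]#[C:5]c1ccoc1>>C[C:6]1=[C:5](c2ccoc2)[CH2:2][N:7]=[C:9]1c1ccccc1`. As drawn, from left to right, this step is a 1,3-dipolar cycloaddition of a nitrile ylide to an alkyne.

The ylide, `c1ccc([C:9]#[N+:7][CH2-:2])cc1`, offers a chain of three reacting atoms: C9, N7 and C2. C9 carries a phenyl ring and is joined to N7 by a triple bond as drawn. N7 bears the formal positive charge and has two neighbours, C9 and C2. C2 is a methylene carbon with two hydrogens and the formal negative charge. The alkyne, `C[C:6]#[C:5]c1ccoc1`, has two different groups on its triple bond, C6-C5. C6 carries a methyl group. C5 carries a furan ring, joined through a ring carbon that has no bond to the ring oxygen.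

The labels say which atom meets which. Two bonds form: C9-C6 joins the phenyl-bearing carbon to the methyl-bearing carbon, and C2-C5 joins the methylene carbon to the furan-bearing carbon. C6-C5 is a triple bond in the alkyne and a double bond in the product, and C9-N7 likewise goes from a triple bond in the ylide to a double bond. C2-N7 is drawn as a single bond on both sides of the arrow. The phenyl ring, the methyl group and the furan ring have no bond on the list of changes.

The product, `C[C:6]1=[C:5](c2ccoc2)[CH2:2][N:7]=[C:9]1c1ccccc1`, is a neutral five-membered ring of C6, C5, C2, N7 and C9, holding one carbon-carbon and one carbon-nitrogen double bond. It carries no formal charges, and C2 is a ring methylene between C5 and N7.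

Both barriers are electronic energies in the gas phase, counted from the separated molecules, on geometries from B3LYP-D3(BJ)/def2-SVP. +2.8 kcal/mol: by so much this step's barrier moves from B3LYP-D3(BJ)/def2-SVP, 8.2 kcal/mol, to ωB97M-V/def2-TZVP, 11.0 kcal/mol. That move has a median of +2.9 kcal/mol in its class (50 steps computed alike) and runs from +2.4 kcal/mol to +4.6 kcal/mol in eight of ten: this step lies inside that span. The barrier at B3LYP-D3(BJ)/def2-SVP with the class's median added came within 1.7 kcal/mol of the barrier at ωB97M-V/def2-TZVP in eight of ten or more of these steps: allow for as much on a next step of the class. For this step too the sum came within the allowance: 11.1 kcal/mol, 0.1 kcal/mol from its barrier at ωB97M-V/def2-TZVP; without the median added the miss is 2.8 kcal/mol; this step is itself among the 50 steps counted.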